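We begin with the forecaster's first thought, and the step it looked at goes on the board: `[CH:6]#[N+:7][CH2-:8].CN1C(=O)[CH:4]=[CH:2]C1=O>>CN1C(=O)[C@H:4]2[CH:6]=[N:7][CH2:8][C@H:2]2C1=O`. Partner A is `[CH:6]#[N+:7][CH2-:8]`, which bears C6, N7 and C8, and partner B is `CN1C(=O)[CH:4]=[CH:2]C1=O`, which bears C2 and C4. The forecaster reasoned that partner A should be strongly nucleophilic because it carries no group to spread its charge. It expected a very high occupied orbital there.

As drawn, from left to right, this step is a 1,3-dipolar cycloaddition of a nitrile ylide to an alkene.

Let us read the drawing slowly. C6 holds one hydrogen and a triple bond to N7. N7 bears the positive charge, and C8 is a methylene end with the formal negative charge. The ring of partner B has five members: a nitrogen with a methyl group, two carbonyl carbons and the two alkene carbons. C4 and C2 stand between the carbonyl carbons. Two bonds form, C6-C4 and C8-C2. C4-C2 drops to a single bond, and C6-N7 drops to a double bond. The product carries a new five-membered ring fused to the old one.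

The forecaster judged that the two carbonyl groups should pull electron density from C2 and C4 and lower the empty orbital of partner B. It expected so matched a pair to meet with a low electronic barrier above the separated molecules, and it reasoned that the cost would lie largely in bending partner A. The forecaster thought that C8 should carry the nucleophilic character of that partner, but was probably mistaken, as the nucleophilic end of a simple nitrile ylide is usually the nitrile carbon, here C6. It concluded that C8-C2 would be the shorter forming bond at the saddle point and C6-C4 the longer. With a low barrier and a strongly exothermic ring closure, the transition state should resemble the reactants. The forecaster concluded that it would be early.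

Now we go to the saddle point itself. The calculation locates one with a single imaginary frequency of 285i cm-1, and the path runs in one stage. The optimised structure has a C6-C4 distance of 2.40 Å at the transition state. The forecast of 2.55 Å for C6-C4 was 0.15 Å too long, which counts as a hit. The other forming bond comes in with a C8-C2 distance of 2.57 Å. The forecast of 2.25 Å for C8-C2 was 0.32 Å too short. The guess that C8-C2 would be the shorter forming bond does not hold. For scale, the product has a C6-C4 distance of 1.52 Å at the product end of the path and a C8-C2 distance of 1.55 Å.

We turn to the energies. Here the level is ωB97M-V/def2-TZVP//B3LYP-D3(BJ)/def2-SVP in the gas phase, energies are told in electronic energy and a barrier is measured from the separated molecules, save where something else is named. The first height we write up is a 3.0 kcal/mol barrier at ωB97M-V/def2-TZVP//B3LYP-D3(BJ)/def2-SVP in the gas phase, in electronic energy, above the complex of the two partners. Beside it we write a -2.6 kcal/mol barrier at ωB97M-V/def2-TZVP//B3LYP-D3(BJ)/def2-SVP in the gas phase, in electronic energy, above the separated molecules. The blind forecast of 4.0 kcal/mol for the barrier in electronic energy above the separated molecules at ωB97M-V/def2-TZVP//B3LYP-D3(BJ)/def2-SVP in the gas phase was 6.6 kcal/mol too high. The separated molecules first bind to a complex that lies 5.6 kcal/mol below them; the saddle point lies above that complex and below the separated molecules: hence the minus sign. For the whole step the calculation has a reaction energy of -81.1 kcal/mol at ωB97M-V/def2-TZVP//B3LYP-D3(BJ)/def2-SVP in the gas phase, in electronic energy, between the separate, relaxed molecules of the two sides.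

What about the frontier orbitals? Here the gap from the HOMO of partner A to the LUMO of partner B at B3LYP-D3(BJ)/def2-SVP, 3.0 eV, is smaller than the gap from the HOMO of partner B to the LUMO of partner A at B3LYP-D3(BJ)/def2-SVP, 7.1 eV. Next we look at the charge carried by each molecule. The charges are IAO charges and the bond orders are of Wiberg's kind, in the IAO basis, at B3LYP-D3(BJ)/def2-SVP. Partner A has given up 0.21 e of charge at the transition state, and partner B has taken up 0.21 e of charge at the transition state.

The price of reaching this geometry comes next: the electronic distortion energy of partner A at B3LYP-D3(BJ)/def2-SVP in the gas phase, 7.9 kcal/mol, is larger than that of partner B, 2.6 kcal/mol. Against that stands an electronic interaction energy of -15.8 kcal/mol between the two distorted partners at the transition state at B3LYP-D3(BJ)/def2-SVP in the gas phase.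

One question remains on the board, and it concerns the forming bonds. We read them through their orders, where the bond order of C6-C4 at the transition state, 0.22, and that of C8-C2, 0.19, are about the same. How far have they come on the way to the product? C6-C4 has made 20% of its change in bond order at the transition state, and C8-C2 has made 17% of its change in bond order. On average the two forming bonds stand at 18% of their change in bond order. The blind forecast that the transition state would be early holds: this is an early transition state.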